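The forecaster's first thought, seeing `C/[CH:3]=[C:8](/C)[NH:9][C:7](=O)[NH2:6]` next to `[H]/[N:9]=[C:8](/C)[CH2:3]C` and `O=[C:7]=[NH:6]`, would be that of a hydrogen handed round a ring. Let us draw what the structures themselves show. H6 sits on N6 in the reactant and on C3 in the product. N6-H6 breaks, C3-H6 forms, and N9-C7 breaks, which leaves two molecules where we had one. The reacting atoms C3, C8, N9, C7, N6 and H6 close a ring of six atoms at the transition state. In the drawings C8-C3 drops to a single bond, N9-C8 rises to a double bond, and C7-N6 rises to a double bond.

Now the reasoning toward the numbers. The forecaster reasoned that the urea unit is strongly delocalized. It reasoned that cutting N9-C7 would cost this delocalization, and that the cumulated double bonds of the leaving fragment and the new imine would repay only part of it. The methyl groups on C3 and C8 were expected to do little for the barrier. The forecaster thought that moving a hydrogen from nitrogen to carbon should be demanding, since the bond from nitrogen to hydrogen was thought to be strong and C3 would have to change from planar to tetrahedral. The forecaster concluded that the barrier should be high. For the geometry, the forecaster pictured a noticeably stretched C3-H6 contact, and it expected N9-C7 to be elongated but still interacting. The forecaster judged bond making and bond breaking to be well balanced, so it expected a central transition state.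

Bond orders (Wiberg, IAO basis) and IAO charges are ours, at B3LYP-D3(BJ)/def2-SVP on the geometries of the RGD1 data set. The saddle point and the energies are that set's own: electronic energies at B3LYP-D3/TZVP in the gas phase, each side as the set optimised it, each molecule on its own. The set assigned the saddle point to this reaction with a trained classifier, and it reports no path followed from it at a DFT level.

We begin with the hydrogen and its new partner. The optimised saddle point has a C3-H6 distance of 1.32 Å at the transition state. On that contact: the forecast of 1.45 Å for C3-H6 is 0.13 Å longer than the calculated value and counts as a hit. On the side that H6 leaves we find an N6-H6 distance of 1.52 Å. Next we look at the urea bond, where the structure shows an N9-C7 distance of 1.73 Å. The forecast of 1.95 Å for N9-C7 is 0.22 Å longer than the calculated value.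

How far has each bond come in terms of bond order? For the two bonds to hydrogen: C3-H6 has made 51% of its change in bond order, and N6-H6 has made 64% of its change in bond order. For the bond that splits the molecule, N9-C7 has made 46% of its change in bond order. We write one summary figure under the ring: on average the three forming and breaking bonds stand at 54% of their change in bond order. As to where this saddle point stands between the two sides, the blind forecast that the transition state would be central holds: this is a central transition state.

Now the energies. The calculation gives a reaction energy of 16.0 kcal/mol. For the back reaction there is a 40.1 kcal/mol reverse barrier above the separate products. In the forward direction we have a barrier above the reactant that comes to 56.1 kcal/mol. And for that height, the blind forecast of 40.0 kcal/mol for the barrier lies 16.1 kcal/mol under the calculated value.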